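The forecaster had the structures, the bonds that change, the level and the medium. It had no number of the calculation. I stand where it stood and read the drawing.

The step as drawn: `C[C:2]1(C)[C:3](=O)[O:1][C@@H:4]1c1ccncc1>>C[C:2](C)=[CH:4]c1ccncc1.O=[C:3]=[O:1]`.

The step drawn here, read from left to right, is a loss of carbon dioxide from a beta-lactone ([2+2] cycloreversion to an alkene).

The reactant holds a four-membered ring. Going round it, I meet O1, C3, C2 and C4. C3 is the carbonyl carbon. C2 carries two methyl groups. C4 carries the pyridyl ring and one hydrogen. Two bonds break: C2-C3 and C4-O1. C2-C4 rises to a double bond. O1-C3 rises to a double bond. C3 and its two oxygens leave as carbon dioxide.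

I take the forecast now. The forecaster reasoned that the aryl ring on C4 could carry developing positive or radical character. The forecaster assumed that the ring oxygen would be an acceptable leaving partner. It expected C4-O1 to stretch a long way at the transition state. It expected C2-C3 to stretch only modestly. The forecaster reasoned that opening the four-membered ring should ease the barrier. It expected carbon dioxide and a conjugated alkene to help as well. It guessed one figure for the barrier from those grounds. The forecaster concluded that the transition state would be central overall.

That is the whole forecast. Now I go to the calculation, one item at a time.

I begin with C2-C3. The path starts from C2-C3 measuring 1.53 Å at the reactant end of the path. The saddle point has C2-C3 measuring 1.76 Å at the transition state. The forecast of 1.75 Å for C2-C3 is 0.01 Å shorter than the calculated value and counts as a hit.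

Then C4-O1, the other ring bond that breaks. The reactant has C4-O1 measuring 1.46 Å at the reactant end of the path. At the top of the path I find C4-O1 measuring 2.19 Å at the transition state. As to this second distance, the forecast of 2.25 Å for C4-O1 is 0.06 Å longer than the calculated value and counts as a hit.

Geometry is settled, and I commit to it. Now the energy. Barriers are counted from the reactant at its lowest located minimum; unless something else is named they are given in electronic energy, in the gas phase, at ωB97M-V/def2-TZVP//B3LYP-D3(BJ)/def2-SVP. The overall step has a -9.4 kcal/mol reaction energy in electronic energy between the separate, relaxed molecules of the two sides at ωB97M-V/def2-TZVP//B3LYP-D3(BJ)/def2-SVP in the gas phase. The climb is my real question. With the saddle point and the minima on both sides kept as optimised at B3LYP-D3(BJ)/def2-SVP, the barrier in electronic energy above the reactant at its lowest located minimum in the gas phase comes to 39.3 kcal/mol at B3LYP-D3(BJ)/def2-SVP, 46.3 kcal/mol at M06-2X/def2-TZVP, 42.3 kcal/mol at PBE0-D3(BJ)/def2-TZVP, 44.9 kcal/mol at ωB97X-D/def2-TZVP and 45.7 kcal/mol at ωB97M-V/def2-TZVP. On the height of that climb, the blind forecast of 34.0 kcal/mol for the barrier in electronic energy above the reactant at its lowest located minimum at ωB97M-V/def2-TZVP//B3LYP-D3(BJ)/def2-SVP in the gas phase lies 11.7 kcal/mol under the calculated value.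

I check the medium next. Going from the gas phase to the SMD (solvation model based on density) continuum model of acetonitrile at B3LYP-D3(BJ)/def2-SVP, in electronic energy, lowers the barrier, counted from the reactant at its lowest located minimum, by 2.6 kcal/mol. Then a second medium. Going from the gas phase to the SMD (solvation model based on density) continuum model of toluene at B3LYP-D3(BJ)/def2-SVP, in electronic energy, lowers the barrier, counted from the reactant at its lowest located minimum, by 1.1 kcal/mol.

Now the look of the transition state. How far has each bond come? Charges are IAO charges and bond orders are Wiberg bond orders in the IAO basis, at B3LYP-D3(BJ)/def2-SVP. The saddle point holds a bond order of 0.57 for C2-C3 at the transition state and a bond order of 0.19 for C4-O1. The structure carries a bond order of 1.20 for C2-C4 and a bond order of 1.48 for O1-C3. O1 starts with a charge of -0.36 e on O1 at the reactant end of the path and arrives at a charge of -0.52 e on O1 at the transition state.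

I put the bonds that break on one scale. C2-C3 has covered 38% of the way to its product bond order, and C4-O1 has covered 79% of the way to its product bond order. Along the path C2-C3 lags behind C4-O1. Along the path the bonds change in one stage. The two breaking bonds have made 59% of their change in bond order on average at the transition state. The blind forecast that the transition state would be central holds: this is a central transition state.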